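`COC/[N:6]=[CH:5]/[CH:4]=[CH:2]\[O:7][C:3](C)=O`

A methoxymethyl group sits on the imine nitrogen N6, and an acetyl group sits on O7 at the other end of the chain in `COC/[N:6]=[CH:5]/[CH:4]=[CH:2]\[O:7][C:3](C)=O>>COC[N:6](/[CH:5]=[CH:4]\[CH:2]=[O:7])[C:3](C)=O`. The step drawn here, read from left to right, is a 1,5-shift of an acyl group from oxygen to nitrogen. The reactant is an open chain of five atoms: N6 is double-bonded to C5, C5 is singly bonded to C4, C4 is double-bonded to C2, and C2 is singly bonded to O7. Each of C5, C4 and C2 bears one hydrogen. The acetyl carbon C3 bears a methyl group and a doubly bonded oxygen, and its third bond goes to O7. In the step, O7-C3 breaks and N6-C3 forms. In the same step, N6-C5 drops to a single bond, C5-C4 rises to a double bond, C4-C2 drops to a single bond and C2-O7 rises to a double bond. In the product `COC[N:6](/[CH:5]=[CH:4]\[CH:2]=[O:7])[C:3](C)=O`, N6 is an amide nitrogen bearing the acetyl group, the methoxymethyl group and C5, while O7 is the oxygen of an aldehyde at C2. Geometries from B3LYP-D3(BJ)/def2-SVP; on them electronic energies in the gas phase, barriers from the reactant at its lowest located minimum. Between B3LYP/def2-SVP and B3LYP-D3(BJ)/def2-SVP this step's barrier moves by -4.0 kcal/mol: from 15.8 kcal/mol to 11.8 kcal/mol. Eight of ten of the 146 steps of its class computed alike show a move between -4.8 kcal/mol and -0.8 kcal/mol, with a median of -3.3 kcal/mol: this step lies inside that span. Take the barrier at B3LYP/def2-SVP of a next step computed alike and add the median of its class; the barrier at B3LYP-D3(BJ)/def2-SVP should lie within 2.5 kcal/mol of that: the sum lay that near in eight of ten or more of the steps counted. If nothing is added, this step's barrier at B3LYP/def2-SVP is 4.0 kcal/mol off the one at B3LYP-D3(BJ)/def2-SVP; with the median added the sum reads 12.5 kcal/mol and misses by 0.7 kcal/mol: within the allowance. The 146 steps counted include this step.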